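`COC[C:6](=O)[O:4]/[C:7](C)=[N:1]/C`

C6 and C7 are the two carbons joined through O4 in the reactant of `COC[C:6](=O)[O:4]/[C:7](C)=[N:1]/C>>COC[C:6](=O)[N:1](C)[C:7](C)=[O:4]`. As drawn, from left to right, this step is a Mumm rearrangement.

What does each reacting atom carry in the reactant? C6 is a carbonyl carbon: beside O4 and its doubly bonded oxygen, it bears a methoxymethyl group. C7 bears a methyl group and O4, and a double bond joins it to N1. N1 bears a methyl group of its own.

Which bonds change? N1-C6 forms and O4-C6 breaks. C7-O4 rises to a double bond, and C7-N1 drops to a single bond.

What is new in the product `COC[C:6](=O)[N:1](C)[C:7](C)=[O:4]`? N1 now bears three carbons: its methyl group, C6 and C7. C7 now bears O4 as a carbonyl oxygen. The product is an imide, with two carbonyl groups on one nitrogen.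

Measured from the reactant at its lowest located minimum, the two barriers share one level, B3LYP-D3(BJ)/def2-SVP in the gas phase, which also gave geometries and harmonic frequencies; in this class one molecule passes through the saddle point. Zero-point energy is what a molecule's vibrations keep at absolute zero; a barrier takes in its change from starting point to saddle point. This step's barrier: 16.7 kcal/mol in electronic energy, 16.1 kcal/mol with zero-point energy; the correction is -0.6 kcal/mol. The median of the corrections over 155 counted steps of this class is -0.8 kcal/mol; between -1.1 kcal/mol and -0.6 kcal/mol lie four of five; the step told here lies at the upper end of that range. The rule to carry over: electronic barrier less 0.8 kcal/mol gives the barrier with zero-point energy, within 0.3 kcal/mol for at least four in five counted steps. What the median correction gives here, 15.9 kcal/mol, misses the computed 16.1 kcal/mol by 0.2 kcal/mol: inside the margin.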